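`O=[C:6]([CH:3]=[N+:2]=[N-:1])[CH2:9]C1OCCO1>>[N:1]#[N:2].O=[C:6]=[CH:3][CH2:9]C1OCCO1` and `CC(C)(C)OC(=O)[CH2:9][C:6](=O)[CH:3]=[N+:2]=[N-:1]>>CC(C)(C)OC(=O)[CH2:9][CH:3]=[C:6]=O.[N:2]#[N:1]`.

The two reactions drawn here belong to one class: read from left to right, each is a Wolff rearrangement.

One group differs between the two structures: the substituent on C9. In the 1,3-dioxolan-2-yl member it is a five-membered ring with two oxygens, a cyclic acetal, bonded to C9 through the ring carbon that stands between those oxygens. In the tert-butoxycarbonyl member it is a tert-butyl ester, bonded to C9 through its carbonyl carbon. The rest of the two reactants is drawn alike. Each is a diazo ketone: C6 is the ketone carbon, C3 carries one hydrogen and the diazo unit, with N2 formally positive and N1 formally negative, and C9 is a methylene on the other side of C6. The bond changes are the same in both reactions. C9-C3 forms, C9-C6 breaks, C3-N2 breaks, C6-C3 rises to a double bond, and N1-N2 rises to a triple bond. N1 and N2 leave as dinitrogen. The varied group sits directly on C9, an atom that gains one bond and loses another. The other product is a ketene: C6 holds the oxygen and the double bond to C3, and C3 holds one hydrogen and C9, with the group still on C9.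

Both kinds of energy are computed on one set of geometries, optimised at B3LYP-D3(BJ)/def2-SVP, with the harmonic frequencies from there; the two barriers have the same kind of zero: the reactant at its lowest located minimum; all barriers here come from one level, B3LYP-D3(BJ)/def2-SVP, in the gas phase; two barriers that lie 1.0 kcal/mol or less apart count as too close to call; 298.15 K and 1 atm, ideal gas, are the conditions of the free energies.

The 1,3-dioxolan-2-yl member comes to a barrier of 44.4 kcal/mol in electronic energy, the tert-butoxycarbonyl member to one of 45.1 kcal/mol; the gap, 0.7 kcal/mol, is too close to call.

The barriers in free energy are 38.2 kcal/mol for the 1,3-dioxolan-2-yl member and 39.9 kcal/mol for the tert-butoxycarbonyl member; the gap is 1.7 kcal/mol, and the lower barrier is the 1,3-dioxolan-2-yl member's.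

The barriers move by -6.2 kcal/mol for the 1,3-dioxolan-2-yl member and by -5.2 kcal/mol for the tert-butoxycarbonyl member between electronic energy and free energy; the gap between the two, counted as the tert-butoxycarbonyl member's barrier less the 1,3-dioxolan-2-yl member's, changes from +0.7 kcal/mol to +1.7 kcal/mol, by 1.0 kcal/mol.

Among 65 counted pairs that 69 reactions of the class form, the sizes of the moves have these medians: 5.0 kcal/mol for a barrier, 1.0 kcal/mol for a gap; for eight of ten gaps the move is 1.9 kcal/mol or less; where the gap is called in electronic energy, in 24 pairs, the order holds in free energy in 16, turns in 1 and is too close to call in 7; the class's count takes in this pair too.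

Where a further pair of the class comes in, the gap in free energy is estimated as the gap in electronic energy, plus or minus 1.9 kcal/mol in eight cases of ten; the barriers themselves move at least twice as far: 5.0 kcal/mol in the median against 1.0 kcal/mol; these numbers leave aside how near the harmonic treatment comes to the truth.

Here the gap moves by 1.0 kcal/mol, which is within the allowance of 1.9 kcal/mol; in electronic energy the two are too close to call; in free energy the 1,3-dioxolan-2-yl member has the lower barrier.

How often such an estimate holds was counted on some computed cases of the class; for further cases it may hold less often.

Outside that comparison, on the same geometries, the more reliable ωB97M-V/def2-TZVP gives electronic barriers of 32.4 kcal/mol for the 1,3-dioxolan-2-yl member and 34.3 kcal/mol for the tert-butoxycarbonyl member. By those values the 1,3-dioxolan-2-yl member has the lower barrier.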